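Student: Which bonds are made and broken in `C[CH2:8][OH:3].FC[CH:7]=[O:2]>>C[CH:8]=[O:3].FC[CH2:7][OH:2]`, and what does the barrier of this step come to?

Tutor: Two bonds form, H8-C7 and H3-O2, and two break, H8-C8 and O3-H3. The step drawn here, read from left to right, is an uncatalysed transfer of two hydrogens from an alcohol to a carbonyl group. The alcohol is ethanol: C8 bears a methyl group, the hydroxyl oxygen O3 and the hydrogen H8, and O3 bears H3. The carbonyl partner is fluoroacetaldehyde: C7 is the aldehyde carbon, doubly bonded to O2, and the carbon joined to C7 bears the fluorine. H8 passes from C8 to C7, and H3 passes from O3 to O2. C8-O3 rises to a double bond, giving acetaldehyde. C7-O2 drops to a single bond, giving fluoroethanol, with O2 as its hydroxyl oxygen. The zero of every barrier is the separated molecules; nothing was optimised in a solvent model: the gas-phase geometries are kept, and the energy in such a model is computed on them as they are; barriers are told in electronic energy, at B3LYP-D3(BJ)/def2-SVP. This step's barrier is 16.6 kcal/mol in the gas phase and 17.9 kcal/mol in a conductor-like polarizable continuum model of toluene; the shift with the change of medium is +1.3 kcal/mol. Among the steps counted for the class, 249 in all, the barrier shifts by a median of +1.4 kcal/mol, in eight of ten steps by +1.0 kcal/mol to +1.7 kcal/mol; this step, itself counted, lies within that span. With a further step of the class in view, its barrier in the gas phase plus 1.4 kcal/mol stands for the one in the conductor-like model of toluene, plus or minus 0.4 kcal/mol, the span's greatest distance from the median; the margin is as wide as the shift scatters in the class and says nothing of a model's accuracy. Worked through for this step, 16.6 kcal/mol plus 1.4 kcal/mol equals 18.0 kcal/mol; computed in the conductor-like model of toluene, the barrier is 17.9 kcal/mol, so that 0.1 kcal/mol lies between the two, inside the margin; with nothing added the gap would be 1.3 kcal/mol. With the geometries unchanged, a better level, ωB97M-V/def2-TZVP, gives this step a gas-phase barrier of 26.0 kcal/mol.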